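How high is the barrier of the step below, and how far does that number differ from level to level when one set of structures serves them all?

The step as drawn, `O=[C:1]=[C:8](F)F.COC(C[C:2]#[CH:5])OC>>COC(C[C:2]1=[CH:5][C:8](F)(F)[C:1]1=O)OC`, has two fluorine atoms on C8, and C8 is doubly bonded to C1, which in turn carries a doubly bonded oxygen. In the other molecule, C2-C5 is a carbon-carbon triple bond at the end of a chain: C5 bears one hydrogen, while C2 bears a methylene group, and that group leads on to a carbon with two methoxy groups. Two bonds form, C8-C5 and C1-C2. C8-C1 drops to a single bond, and C2-C5 goes from triple to double as drawn. The drawn product contains a four-membered ring with a ketone group and one carbon-carbon double bond in the ring. As drawn, from left to right, this step is a [2+2] cycloaddition of a ketene with an alkyne to a cyclobutenone.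

The saddle point and the minima on both sides were optimised at B3LYP-D3(BJ)/def2-SVP in gas phase, and every other level here is a single point on those structures. Unless something else is named, an energy here is an electronic energy at B3LYP-D3(BJ)/def2-SVP in the gas phase and a barrier is counted from the separated molecules.

How high does the saddle point stand at the level of the geometries, and what reaction energy comes with it? The calculation arrives at a barrier that comes to 2.4 kcal/mol in electronic energy above the separated molecules at B3LYP-D3(BJ)/def2-SVP in the gas phase. For the step as a whole it has a reaction energy that comes to -75.0 kcal/mol in electronic energy between the separate, relaxed molecules of the two sides at B3LYP-D3(BJ)/def2-SVP in the gas phase.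

What do the other levels give on the same structures? Two of them use the basis set of the optimisation. The first of these gives a barrier that comes to 8.0 kcal/mol in electronic energy above the separated molecules at B3LYP/def2-SVP//B3LYP-D3(BJ)/def2-SVP in the gas phase. For the reaction, the same structures carry a reaction energy that comes to -70.1 kcal/mol in electronic energy between the separate, relaxed molecules of the two sides at B3LYP/def2-SVP//B3LYP-D3(BJ)/def2-SVP in the gas phase. Set against B3LYP-D3(BJ)/def2-SVP, B3LYP/def2-SVP//B3LYP-D3(BJ)/def2-SVP raises the barrier, counted from the separated molecules, by 5.6 kcal/mol; both barriers are in electronic energy in the gas phase. The second of these gives a barrier that comes to 5.6 kcal/mol in electronic energy above the separated molecules at ωB97X-D/def2-SVP//B3LYP-D3(BJ)/def2-SVP in the gas phase. Its figure for the reaction is a reaction energy that comes to -80.9 kcal/mol in electronic energy between the separate, relaxed molecules of the two sides at ωB97X-D/def2-SVP//B3LYP-D3(BJ)/def2-SVP in the gas phase. Set against B3LYP-D3(BJ)/def2-SVP, ωB97X-D/def2-SVP//B3LYP-D3(BJ)/def2-SVP raises the barrier, counted from the separated molecules, by 3.2 kcal/mol; both barriers are in electronic energy in the gas phase.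

Two further levels share a basis set of their own. One of this pair gives a barrier that comes to 5.2 kcal/mol in electronic energy above the separated molecules at M06-2X/6-311+G(d,p)//B3LYP-D3(BJ)/def2-SVP in the gas phase. Its figure for the reaction is a reaction energy that comes to -73.1 kcal/mol in electronic energy between the separate, relaxed molecules of the two sides at M06-2X/6-311+G(d,p)//B3LYP-D3(BJ)/def2-SVP in the gas phase. Set against B3LYP-D3(BJ)/def2-SVP, M06-2X/6-311+G(d,p)//B3LYP-D3(BJ)/def2-SVP raises the barrier, counted from the separated molecules, by 2.8 kcal/mol; both barriers are in electronic energy in the gas phase. The other gives a barrier that comes to 6.6 kcal/mol in electronic energy above the separated molecules at ωB97X-D/6-311+G(d,p)//B3LYP-D3(BJ)/def2-SVP in the gas phase. For the reaction it has a reaction energy that comes to -76.9 kcal/mol in electronic energy between the separate, relaxed molecules of the two sides at ωB97X-D/6-311+G(d,p)//B3LYP-D3(BJ)/def2-SVP in the gas phase. Set against B3LYP-D3(BJ)/def2-SVP, ωB97X-D/6-311+G(d,p)//B3LYP-D3(BJ)/def2-SVP raises the barrier, counted from the separated molecules, by 4.2 kcal/mol; both barriers are in electronic energy in the gas phase.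

One level remains, with a third basis set. Its figure for the reaction is a reaction energy that comes to -77.4 kcal/mol in electronic energy between the separate, relaxed molecules of the two sides at B3LYP-D3(BJ)/6-31G(d)//B3LYP-D3(BJ)/def2-SVP in the gas phase. Set against B3LYP-D3(BJ)/def2-SVP, B3LYP-D3(BJ)/6-31G(d)//B3LYP-D3(BJ)/def2-SVP lowers the barrier, counted from the separated molecules, by 1.7 kcal/mol; both barriers are in electronic energy in the gas phase. The saddle point here carries a barrier that comes to 0.7 kcal/mol in electronic energy above the separated molecules at B3LYP-D3(BJ)/6-31G(d)//B3LYP-D3(BJ)/def2-SVP in the gas phase and a barrier that comes to 6.4 kcal/mol in electronic energy above the complex of the two partners at B3LYP-D3(BJ)/6-31G(d)//B3LYP-D3(BJ)/def2-SVP in the gas phase. One caution: in a basis of this size each partner borrows the other's basis functions once the two are close, which lowers the complex and the transition state by a few kcal/mol against the separated molecules (basis-set superposition).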